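Question: for the step `N#CC[N:8]=[N+:4]=[N-:3].COC(OC)[C:7]#[CH:1]>>COC(OC)[c:7]1[n:3][n:4][n:8](CC#N)[cH:1]1`, which bonds change, where does the transition state lie and how high does it stand?

Answer. At the reactant end stand two molecules, the azide `N#CC[N:8]=[N+:4]=[N-:3]` and the alkyne `COC(OC)[C:7]#[CH:1]`. The azide holds a chain of three nitrogen atoms: N8 carries the methylene group with its cyano group, N4 in the middle bears a formal positive charge, and N3 at the open end bears a formal negative charge. The alkyne holds the triple bond C1-C7; C1 carries a hydrogen atom, and C7 carries the carbon that bears two methoxy groups. The step drawn here, read from left to right, is a 1,3-dipolar cycloaddition of an azide to an alkyne.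

Read from the drawing, two bonds form, N8-C1 and N3-C7, and these new bonds join the two molecules at both ends of the nitrogen chain. The drawn product has a ring of five atoms; going round it, they are N8, N4, N3, C7 and C1. C1 keeps its hydrogen atom and lies between N8 and C7. The cyano group and the two methoxy groups stand outside the ring, and the formal charges of the azide are gone. N8-N4, N4-N3 and C1-C7 are the ring bonds that the two molecules bring with them.

Two conventions come next. Throughout, unless the sentence names something else, read every energy as electronic energy at B3LYP-D3(BJ)/def2-SVP in the gas phase and every barrier as measured from the complex of the two partners. Likewise, by bond order is meant the Wiberg bond order in the IAO basis.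

The atoms to watch are the two ends of the chain, N8 and N3, with their partners C1 and C7. 25% into the stretch of the path in which the bonds change, the electronic energy at B3LYP-D3(BJ)/def2-SVP in the gas phase stands at 21.7 kcal/mol above the complex of the two partners; N8-C1 is 2.27 Å long (bond order 0.21), N3-C7 is 2.23 Å long (0.23).

Where on the path does the transition state lie? The transition state is reached at 30% of the stretch of the path in which the bonds change. How high does it stand? The climb comes out as a 22.1 kcal/mol barrier at B3LYP-D3(BJ)/def2-SVP in the gas phase, in electronic energy, above the complex of the two partners. Next to it stands a 24.7 kcal/mol barrier at ωB97M-V/def2-TZVP//B3LYP-D3(BJ)/def2-SVP in the gas phase, in electronic energy, above the complex of the two partners. How far have the bond changes come at that point? Judged by how far the bond changes have come at the transition state, 21% on average (under 40% early, over 60% late), the transition state is early; the per cent of the stretch says where it lies on the way, which is another measure. The path runs in one stage.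

The bonds to read now are N8-C1 and N3-C7, which close the ring of N8, N4, N3, C7 and C1. 100% into the stretch of the path in which the bonds change, the electronic energy at B3LYP-D3(BJ)/def2-SVP in the gas phase stands at 46.7 kcal/mol below the complex of the two partners; N8-C1 is 1.43 Å long (bond order 1.19), N3-C7 is 1.39 Å long (1.26). The path goes on beyond the point at 100% of that stretch: the energy there is still 21.5 kcal/mol above the minimum at the product end of the path. The calculation assigns the step a reaction energy of -68.2 kcal/mol at B3LYP-D3(BJ)/def2-SVP in the gas phase, in electronic energy, between the minima at the two ends of the path.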